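What did the forecaster have in front of it, and what was missing? It had the drawn reactant `N#Cc1cccc([C:7]([CH2:1][O:3][CH:9]=[CH2:6])=[CH2:8])c1`, the drawn product `N#Cc1cccc([C:7](=[CH2:1])[CH2:8][CH2:6][CH:9]=[O:3])c1`, the bonds that change, and the question asked. It had no energy, no length and no bond order from any calculation.

The drawings alone already say a good deal. C6-C8 forms and O3-C1 breaks. C9-O3 rises to a double bond, and C1-C7 rises to a double bond as well. C6-C9 drops to a single bond, and C7-C8 drops to a single bond. The atoms C6, C9, O3, C1, C7 and C8 close a ring of six atoms at the transition state, in a chair shape. The aryl ring with its cyano group stands on C7, the middle carbon of the three-carbon fragment.

How did the forecaster get from there to a barrier? The forecaster reasoned that the aryl ring stays conjugated with a double bond at C7 on both sides and would mostly look on. It thought that the ring could steady the delocalised character at C7 somewhat. It reasoned that the cyano group, being meta, should speak only weakly to C7. The barrier was therefore expected to lie slightly under the usual value for a plain allyl vinyl ether.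

And the geometry? The forecaster pictured the breaking carbon-oxygen bond as clearly stretched and expected the forming carbon-carbon bond to be still long. It argued that a substituent on the middle carbon should not tip the balance between the two bond changes. The saddle point was expected to be central.

The first thing to know is how long the new bond is at the saddle point. The optimised structure has C6-C8 measuring 2.32 Å at the transition state, against C6-C8 measuring 1.54 Å at the product end of the path. The blind forecast of 2.25 Å for C6-C8 at the transition state was 0.07 Å too short, which counts as a hit. The next bond to ask about is the one that breaks. It begins with O3-C1 measuring 1.42 Å at the reactant end of the path and arrives at O3-C1 measuring 1.89 Å at the transition state. On this distance, the forecast of 1.95 Å for O3-C1 was 0.06 Å too long, which counts as a hit.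

Lengths do not say how much bonding is left, and a definition is needed for that: charges are IAO charges and bond orders are Wiberg bond orders in the IAO basis, at B3LYP-D3(BJ)/def2-SVP. By that count the saddle point carries a C6-C8 bond order of 0.33 at the transition state and an O3-C1 bond order of 0.46. Read as progress, the two forming and breaking bonds have made 42% of their change in bond order on average. As to where the saddle point lies on the way, the blind forecast that the transition state would be central holds: the saddle point is central.

How high is the climb, and counted from where? The convention comes beforehand: energies are given in electronic energy at ωB97M-V/def2-TZVP//B3LYP-D3(BJ)/def2-SVP in the gas phase, unless something else is named, and a barrier is counted from the reactant at its lowest located minimum. The step ends with a -18.4 kcal/mol reaction energy in electronic energy between the separate, relaxed molecules of the two sides at ωB97M-V/def2-TZVP//B3LYP-D3(BJ)/def2-SVP in the gas phase. The calculation finds a barrier in electronic energy above the reactant at its lowest located minimum at ωB97M-V/def2-TZVP//B3LYP-D3(BJ)/def2-SVP in the gas phase that comes to 30.4 kcal/mol. The blind forecast of 27.0 kcal/mol for the barrier in electronic energy above the reactant at its lowest located minimum at ωB97M-V/def2-TZVP//B3LYP-D3(BJ)/def2-SVP in the gas phase was 3.4 kcal/mol too low.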